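On seeing `[CH2:7]=[CH:3]/[CH:9]=[CH:2]/SC` and `[CH2:6]=[CH:5]C=O`, the forecaster thought of a cycloaddition in which a four-carbon chain and a two-carbon unit close a ring. As drawn, two bonds form, C7-C6 and C2-C5. The product `CS[C@@H:2]1[CH:9]=[CH:3][CH2:7][CH2:6][C@H:5]1C=O` is a six-membered ring that carries the methylthio group and the formyl group on neighbouring carbons, C2 and C5.

The forecaster reasoned that the sulfur substituent on C2 would act as a donor and push orbital weight toward the far end of the chain, C7. It reasoned likewise that the aldehyde would act as an acceptor and place the large coefficient on the unsubstituted carbon C6. From this pairing the forecaster expected C7-C6 to be the shorter contact at the saddle point, and it expected C2-C5, which joins the two substituted carbons, to be the longer one. On the barrier, the forecaster argued that the donor and acceptor pairing should keep the climb down, while the cost of bringing two molecules together should add to a free energy in the gas phase. Bond formation was thought to be incomplete at the saddle point, and the transition state was therefore expected to be early.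

Now to the calculation. For the naming that follows, partner A is `[CH2:7]=[CH:3]/[CH:9]=[CH:2]/SC`, which bears C2, C3, C7 and C9, and partner B is `[CH2:6]=[CH:5]C=O`, which bears C5 and C6. The reacting atoms form a ring of six atoms at the saddle point, in the exo arrangement with the aldehyde s-cis, and the path runs in one stage. The vibrational analysis returns a single imaginary frequency of 455i cm-1, and of the stretching of the two forming bonds in the imaginary mode, C7-C6 makes up 92%.

The geometry can be taken bond by bond. The optimised saddle point has a C7-C6 distance of 2.01 Å at the transition state. The forecast of 2.12 Å for C7-C6 came out 0.11 Å too long, which counts as a hit. The other contact appears with a C2-C5 distance of 2.75 Å. Regarding this separation, the forecast of 2.42 Å for C2-C5 came out 0.33 Å too short.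

How far the bonding has come is a matter of bond orders; here the charges are IAO charges and the bond orders are of Wiberg's kind, in the IAO basis, at B3LYP-D3(BJ)/def2-SVP. In these terms the bond order of C2-C5 at the transition state, 0.16, is smaller than that of C7-C6, 0.49. Expressed as progress, C7-C6 has covered 48% of the way to its product bond order at the transition state, whereas C2-C5 has covered 16% of the way to its product bond order. Over both contacts, the two forming bonds have made 32% of their change in bond order on average. On the position of the saddle point along the path, the blind forecast that the transition state would be early holds: this is an early transition state. Electron density moves between the fragments as well: partner A has given up 0.19 e of charge at the transition state.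

The energies remain, and a convention is needed for them: the level is ωB97M-V/def2-TZVP//B3LYP-D3(BJ)/def2-SVP in the gas phase and the energies are given in free energy (harmonic, 1 atm), unless something else is named; a barrier is counted from the separated molecules. A fragment analysis at the geometry's own level finds that the electronic distortion energy of partner A at B3LYP-D3(BJ)/def2-SVP in the gas phase, 14.4 kcal/mol, is larger than that of partner B, 11.2 kcal/mol. Set against these two costs is an electronic interaction energy of -18.8 kcal/mol between the two distorted partners at the transition state at B3LYP-D3(BJ)/def2-SVP in the gas phase. The choice of functional matters for the height: keeping the structures of the saddle point and of the minima on both sides as B3LYP-D3(BJ)/def2-SVP gave them, the barrier in free energy (harmonic, 1 atm) above the separated molecules in the gas phase is 22.1 kcal/mol at B3LYP-D3(BJ)/def2-SVP, 29.0 kcal/mol at M06-2X/def2-TZVP, 20.4 kcal/mol at PBE0-D3(BJ)/def2-SVP, 30.1 kcal/mol at ωB97X-D/def2-TZVP and 30.6 kcal/mol at ωB97M-V/def2-TZVP. The ring closure itself comes with a -23.4 kcal/mol reaction energy in free energy (harmonic, 1 atm) between the separate, relaxed molecules of the two sides at ωB97M-V/def2-TZVP//B3LYP-D3(BJ)/def2-SVP in the gas phase. The reference value for the climb is a barrier of 30.6 kcal/mol in free energy (harmonic, 1 atm) above the separated molecules at ωB97M-V/def2-TZVP//B3LYP-D3(BJ)/def2-SVP in the gas phase. The blind forecast of 22.5 kcal/mol for the barrier in free energy (harmonic, 1 atm) above the separated molecules at ωB97M-V/def2-TZVP//B3LYP-D3(BJ)/def2-SVP in the gas phase came out 8.1 kcal/mol too low.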